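`[N-:5]=[N+:2]=[O:1].C[C:6]#[C:7]c1ccoc1`

The ring in which the bonds change has five atoms: O1, N2 and N5 from one molecule, C6 and C7 from the other, in `[N-:5]=[N+:2]=[O:1].C[C:6]#[C:7]c1ccoc1>>C[c:6]1[n:5][n:2][o:1][c:7]1-c1ccoc1`. Nitrous oxide supplies the three-atom chain, drawn with two cumulated double bonds. The formal positive charge stands on the central N2 and the formal negative charge on the terminal N5, while O1 occupies the opposite terminus. Its partner is an unsymmetrical disubstituted alkyne: C6 carries a methyl group and C7 a furan ring, attached through a ring carbon that is not bonded to the furan oxygen. Neither alkyne carbon bears a hydrogen. The two termini of the chain add across the triple bond. At the oxygen terminus, O1-C7 forms, at the carbon bearing the furan ring; at the nitrogen terminus, N5-C6 forms, at the carbon bearing the methyl group. As drawn, two bonds form and none breaks. What is new in the product is a five-membered ring, in which O1 and N5 each bear a carbon neighbour and the drawing places no formal charge.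

We have computed 39 reactions of this reaction's class ourselves and counted them into a card (the numbers of one class's reactions, counted together); as drawn, each of them is a 1,3-dipolar cycloaddition of nitrous oxide to an alkyne; they all pair nitrous oxide with a disubstituted alkyne. The level is ωB97M-V/def2-TZVP//B3LYP-D3(BJ)/def2-SVP in the gas phase, the energies are electronic, and a barrier counts from the separated molecules. With 29.0 kcal/mol as their median, eight of ten of the card's barriers fall between 27.3 kcal/mol and 30.2 kcal/mol. On its own members, one left out at a time, the card's estimate errs by 1.0 kcal/mol on the mean and stays within two kcal/mol for 95% of them. The estimate for this reaction is 28.9 kcal/mol: the median of the members beside it. Calculated, this reaction's barrier is 29.9 kcal/mol. That lies inside the span of the card's middle eight tenths. The estimate came out 1.0 kcal/mol too low, a miss about as large as the card's mean error of 1.0 kcal/mol. At the saddle point, O1-C7 measures 2.12 Å to 2.22 Å in eight of ten of the card's reactions, 2.18 Å by the card's estimate and 2.21 Å in the calculation; N5-C6 measures 1.98 Å to 2.07 Å in eight of ten of the card's reactions, 2.04 Å by the card's estimate and 2.01 Å in the calculation.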